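Which bonds have to be made, and which have to give way, in `CC(=O)Oc1ccc([C:5]#[N+:1][S-:6])cc1.CO[CH:8]=[CH2:2]>>CO[C@H:8]1[S:6][N:1]=[C:5](c2ccc(OC(C)=O)cc2)[CH2:2]1`? Two bonds form: C5-C2 and S6-C8. Nothing breaks outright: C5-N1 drops to a double bond and C2-C8 drops to a single bond.

Now read the partners, and start on the left. What is that molecule? It is a nitrile sulfide. C5 is triply bonded to N1, N1 carries a formal positive charge, and S6, bonded to N1, carries a formal negative charge. C5 also bears an aryl ring, and that ring holds an acetate ester at the para position. And the molecule on the right? It is a vinyl ether: C8 bears the methoxy group, C2 is the methylene end, and a double bond joins the two.

Which end goes where? You can read that off the product. C2, the methylene end, is bonded to C5, and C8, with its methoxy group, is bonded to S6. So the chain C5, N1, S6 takes up the two alkene carbons across its ends. Count the ring of the product as drawn: it has five members. Walk round it and you meet sulfur, nitrogen, the carbon bearing the aryl ring, the methylene carbon and the carbon bearing the methoxy group. Sulfur and nitrogen stay bonded to each other, and the double bond of the ring lies between C5 and N1. What has become of the formal charges? No atom of the drawn product carries one. C8 is now a stereocentre, with hydrogen, the methoxy oxygen, S6 and C2 as its four different neighbours. The aryl ring, the ester and the methoxy group come through as drawn.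

So how high is the barrier to making this ring?

Each number in a solvent rests on single points at the gas-phase geometries, in electronic energy at B3LYP-D3(BJ)/def2-SVP, and is set against the gas phase; the barrier is counted from the complex of the two partners; up to 0.5 kcal/mol counts as about the same. The calculation gives this step a barrier of 11.7 kcal/mol in the gas phase. With the conductor-like model, acetonitrile lowers the barrier by 0.5 kcal/mol; toluene lowers it by 0.3 kcal/mol: both count as about the same as in the gas phase. With SMD, acetonitrile lowers the barrier by 0.5 kcal/mol; toluene lowers it by 0.2 kcal/mol: both count as about the same as in the gas phase. For each solvent the two continuum models, the conductor-like one and SMD, give barriers within 0.5 kcal/mol of each other. The charges are IAO charges. The labelled atoms are C5, N1 and S6 of the nitrile sulfide and C2 and C8 of the vinyl ether as drawn; at them C5-C2 and S6-C8 form, C5-N1 drops to a double bond and C2-C8 drops to a single bond. At the transition state the labelled atoms bear about as much charge, signs aside, as at the reactant end of the path. Take 100 steps computed alike whose labelled atoms bear about as much charge, signs aside, at the transition state: acetonitrile in the conductor-like model lowers the barrier in 46 of them, leaves it about the same in 36 and raises it in 18; this step is among the 36 with about the same barrier; in SMD acetonitrile leaves this step's barrier about the same.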